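`N#C[C:9]([CH:6]=[CH2:3])=[CH2:5].C[C:4](c1ccco1)=[S:8]>>C[C@@:4]1(c2ccco2)[CH2:3][CH:6]=[C:9](C#N)[CH2:5][S:8]1`

`O=C[C:9]([CH:6]=[CH2:3])=[CH2:5].C[C:4](c1ccco1)=[S:8]>>C[C@@:4]1(c2ccco2)[CH2:3][CH:6]=[C:9](C=O)[CH2:5][S:8]1`

As drawn, from left to right, either reaction is a hetero-Diels-Alder reaction of a diene with a thiocarbonyl compound.

One thing differs between the two drawings: the group on C9, a cyano group in the cyano member and a formyl group in the formyl member. Everything else is shared. The diene runs through C3, C6, C9 and C5, with methylene ends at C3 and C5, and C9 is one of its two inner carbons. The partner in both reactions is the same thioketone. Its C4 carries a methyl group and a furan ring, attached through the ring carbon next to the furan oxygen, and is double-bonded to the sulfur S8.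

Two bonds form, C3-C4 and C5-S8, and no bond breaks outright. C4-S8 drops to a single bond, as do C3-C6 and C9-C5, while C6-C9 rises to a double bond. C9 takes part in neither new bond. It is bonded directly to C5, which gains the bond to S8.

Each product is a dihydrothiopyran, a six-membered ring of C3, C4, S8, C5, C9 and C6. The methyl group and the furan ring both stay on C4, and the ring double bond joins C6 and C9, where the cyano or formyl group remains attached.

The level and the medium stay the same throughout: B3LYP-D3(BJ)/def2-SVP, in the gas phase; gaps of 1.0 kcal/mol or less are left uncalled; one set of geometries, from B3LYP-D3(BJ)/def2-SVP, serves both kinds of energy, and the harmonic frequencies come from there too; both members' barriers are counted from the separated molecules; a zero-point-corrected energy holds the electronic energy and the zero-point energy of the harmonic vibrations. Each member's transition state is the exo one; the endo paths are not compared here.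

In electronic energy the barrier is 5.2 kcal/mol for the cyano member and 3.0 kcal/mol for the formyl member, a gap of 2.2 kcal/mol with the formyl member as the lower.

The barriers in the zero-point-corrected energy are 6.4 kcal/mol for the cyano member and 4.1 kcal/mol for the formyl member; between the two lies a gap of 2.3 kcal/mol, the formyl member being the lower.

The barriers move by +1.2 kcal/mol for the cyano member and by +1.1 kcal/mol for the formyl member between electronic energy and the zero-point-corrected energy; the formyl member's barrier less the cyano member's makes a gap of -2.2 kcal/mol before the change and of -2.3 kcal/mol after, a move of 0.1 kcal/mol.

With 80 pairs of 107 reactions of this class counted, 1.3 kcal/mol is the median size of a barrier's move and 0.1 kcal/mol that of a gap's; eight of ten gaps move by 0.3 kcal/mol or less; the order that is called in electronic energy, in 57 pairs, stands in the zero-point-corrected energy in 57, is turned round in none and is too close to call in none; this pair is one of those counted.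

If a further pair of this class is in question, the estimate of the gap in the zero-point-corrected energy is the gap in electronic energy, to within 0.3 kcal/mol in eight cases of ten; the barriers themselves move at least twice as far: 1.3 kcal/mol in the median against 0.1 kcal/mol; none of these numbers says how accurate the harmonic treatment is.

The gap of this pair moves by 0.1 kcal/mol, which lies within the 0.3 kcal/mol that covers eight cases of ten; the order of the two holds, with the formyl member the lower in electronic energy as in the zero-point-corrected energy.

How often such an estimate holds was counted on some computed cases of the class; for further cases it may hold less often.

Outside that comparison, on the same geometries, the more reliable ωB97M-V/def2-TZVP gives electronic barriers of 13.4 kcal/mol for the cyano member and 10.8 kcal/mol for the formyl member.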